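What has to be made and broken in `CC(C)(C)O[C:9]1=[CH:3][CH:6]=[CH:8][CH2:7][S:2]1>>CC(C)(C)O[C:9](/[CH:3]=[CH:6]\[CH:8]=[CH2:7])=[S:2]`?

S2-C7 has to break, and no two atoms that stand apart in the reactant have to join. Three bonds between atoms already joined go up in order as drawn: S2-C9, C7-C8 and C6-C3 each rises to a double bond. In the same step, C3-C9 and C8-C6 each drops to a single bond. As drawn, from left to right, this step is a six-electron ring opening of a 2H-thiopyran, in which the bond from sulfur to the saturated ring carbon breaks, to an open-chain thiocarbonyl compound with a cis middle double bond.

Let us look at each side in turn. The reactant is a six-membered ring of one sulfur atom and five carbon atoms. In it, S2 has two neighbours, C7 and C9. C9 bears no hydrogen; its ring neighbours are S2 and C3, and its third partner is an oxygen that carries a tert-butyl group. C3, C6 and C8 bear one hydrogen each, and C7 bears two. The product is an open chain with S2 at one terminus, bound to C9 alone. C9 is bonded there to S2, the oxygen and C3, and the chain runs on through C6 and C8 to C7, a methylene end.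

Each reaction energy is taken between the reactant and the product, each at its lowest located minimum; the comparison is of electronic energies in the gas phase; one set of geometries, optimised at B3LYP-D3(BJ)/def2-SVP, serves both levels. The reaction energy of this step is 6.9 kcal/mol at M06-2X/def2-TZVP, 7.5 kcal/mol at ωB97M-V/def2-TZVP: a shift of +0.6 kcal/mol. Over 290 counted steps of this class, the shift has a median of +1.4 kcal/mol, eight of ten from +0.8 kcal/mol to +1.7 kcal/mol; among those counted, this step lies under that span. On a further step of the class, add 1.4 kcal/mol to its reaction energy at M06-2X/def2-TZVP to estimate the one at ωB97M-V/def2-TZVP, with a margin of 0.6 kcal/mol, that span's farthest reach from its median; such a margin covers the move from one level to the other and says nothing of the error left at the second. Applied to this step, the rule turns 6.9 kcal/mol into 8.3 kcal/mol (plus 1.4 kcal/mol), where ωB97M-V/def2-TZVP gives 7.5 kcal/mol, a gap of 0.8 kcal/mol, outside the margin.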